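The phenyl member: `C[N+:7](C)([O-:3])[CH2:1]/[CH:6]=[CH:4]/c1ccccc1>>C[N:7](C)[O:3][C@H:4](c1ccccc1)[CH:6]=[CH2:1]`

The cyclopropyl member: `C[N+:7](C)([O-:3])[CH2:1]/[CH:6]=[CH:4]/C1CC1>>C[N:7](C)[O:3][C@@H:4](C1CC1)[CH:6]=[CH2:1]`

The pair shown is made of two reactions of a single class: each time, from left to right as drawn, a [2,3]-Meisenheimer rearrangement of an allylic amine oxide.

Both reactions share one core: a chain of three carbons, C1, C6 and C4, with N7, which bears two methyl groups and O3, on C1. On the left-hand side of each reaction stands a single molecule, with a formal positive charge on N7, a formal negative charge on O3, and a double bond between C4 and C6. On the right-hand side of each stands a single molecule with no formal charges: O3 now links N7 to C4, and C1 is the end carbon of a vinyl group on C4. The new bond is C4-O3, and C1-N7 is lost. C6-C1 rises to a double bond, and C4-C6 drops to a single bond. C4 is a stereocentre in each product as drawn. The one group that is changed is the ring on C4: the phenyl member has a phenyl group there, the cyclopropyl member a cyclopropyl group. On both sides that ring stands directly on C4, an atom whose bonds change. On the left-hand side it marks the chain end opposite N7; on the right-hand side it shares C4 with O3 and the vinyl group.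

A difference of 1.0 kcal/mol or less is too close to call; above that, the lower reaction energy is the more negative or less positive one; right-hand side less left-hand side, taken between the reactant and the product, each at its lowest located minimum: that is either member's reaction energy; the level B3LYP-D3(BJ)/def2-SVP and the gas phase are common to the four reaction energies; reactants and products keep the structures optimised at B3LYP-D3(BJ)/def2-SVP, where their harmonic frequencies are computed as well; free energy is meant at 298.15 K, with each molecule as an ideal gas at 1 atm.

In electronic energy the reaction energy of the phenyl member is -12.2 kcal/mol and that of the cyclopropyl member -14.2 kcal/mol: the cyclopropyl member is lower in reaction energy by 2.0 kcal/mol.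

For the reaction energy in free energy the calculation returns -13.7 kcal/mol for the phenyl member and -15.9 kcal/mol for the cyclopropyl member, so that the cyclopropyl member lies 2.2 kcal/mol lower.

The cyclopropyl member's reaction energy less the phenyl member's equals the energy of an exchange on paper, in which the cyclopropyl member's reaction runs forwards and the phenyl member's backwards.

On going from electronic energy to free energy the reaction energy of the phenyl member shifts by -1.5 kcal/mol, the one of the cyclopropyl member by -1.7 kcal/mol; the difference reads -2.0 kcal/mol in electronic energy and -2.2 kcal/mol in free energy and so changes by 0.2 kcal/mol.

For 128 counted pairs from 81 reactions of the class, by size, reaction energies shift by 1.8 kcal/mol in the median and differences change by 0.4 kcal/mol; eight in ten differences change by no more than 0.8 kcal/mol; ranking is possible in electronic energy for 81 pairs: in free energy the ranking comes out the same in 70, opposite in none, too close to call in 11; this pair is one of the pairs counted for the class.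

For a pair of the class that was not counted, the difference in free energy can be put equal to the one in electronic energy, a rule that is off by 0.8 kcal/mol or less eight times out of ten; of the 81 ranked pairs the ranking survives in 70; single reaction energies are shifted at least twice as much, 1.8 kcal/mol against 0.4 kcal/mol in the median; the counts compare one setting with the other and give no verdict on the harmonic treatment.

This pair: a change of 0.2 kcal/mol in the difference, within the 0.8 kcal/mol that covers eight pairs in ten; the cyclopropyl member stays the lower member, in electronic energy and in free energy.

How often such an estimate holds was counted on some computed cases of the class; for further cases it may hold less often.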